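`COC(=O)[C:1]1=[C:6](F)[N:3](C)[C:5](=[O:9])[C:7]1=[O:10]>>COC(=O)[C:1](/[C:6](F)=[N:3]/C)=[C:7]=[O:10].[C-:5]#[O+:9]`

`COC(=O)[C:1]1=[C:6](c2ccccc2F)[N:3](C)[C:5](=[O:9])[C:7]1=[O:10]>>COC(=O)[C:1](/[C:6](c1ccccc1F)=[N:3]/C)=[C:7]=[O:10].[C-:5]#[O+:9]`

One class holds both reactions shown: taken from left to right as drawn, either one is a loss of carbon monoxide from a pyrrole-2,3-dione to an imidoylketene.

One group is changed between the two: the fluoro member has a fluorine atom on C6, and the 2-fluorophenyl member has a 2-fluorophenyl ring on C6, joined through a ring carbon, with its fluorine on the neighbouring ring carbon. On the left-hand side of each reaction stands one molecule, a five-membered ring of C1, C6, N3, C5 and C7, with O9 on C5 and O10 on C7. On the right-hand side stand two molecules: carbon monoxide, made of C5 and O9, and an open-chain imidoylketene holding the other ring atoms. For both members, N3-C5 and C5-C7 are gone. No two atoms are newly joined on the right-hand side. The new bonds there are multiple bonds between atoms already joined: N3-C6 rises to a double bond, C7-C1 rises to a double bond, and C5-O9 rises to a triple bond. C1-C6 drops to a single bond. The changed group sits on C6 on both sides, and C6 is itself an atom whose bonds change, to N3 and to C1. N3, one end of the lost N3-C5, is next to C6; C5 and C7 lie further off.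

Only the level changes; the reaction energies stay electronic and in the gas phase; reactants and products keep the structures optimised at B3LYP-D3(BJ)/def2-SVP, at whichever level their energy is computed; lower means more negative or less positive, and a lower member is named only where the two differ by more than 1.0 kcal/mol; for both members the reaction energy is taken between the separate, relaxed molecules of the two sides, right-hand side less left-hand side.

For the reaction energy at M06-2X/def2-TZVP the calculation returns 21.4 kcal/mol for the fluoro member and 28.4 kcal/mol for the 2-fluorophenyl member: the fluoro member is lower in reaction energy by 7.0 kcal/mol.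

The fluoro member has a reaction energy of 21.6 kcal/mol at ωB97M-V/def2-TZVP, the 2-fluorophenyl member one of 28.4 kcal/mol; the fluoro member's reaction energy is the lower of the two, by 6.8 kcal/mol.

The difference, the 2-fluorophenyl member's reaction energy less the fluoro member's, is what a formal exchange would cost or give: the 2-fluorophenyl member's reaction forwards together with the fluoro member's backwards.

The fluoro member's reaction energy shifts by +0.2 kcal/mol between M06-2X/def2-TZVP and ωB97M-V/def2-TZVP; the 2-fluorophenyl member's shifts by 0.0 kcal/mol; the difference was +7.0 kcal/mol and becomes +6.8 kcal/mol: a change of 0.2 kcal/mol.

Within the class (202 counted pairs from 139 reactions), by size, reaction energies shift by 0.3 kcal/mol in the median and differences change by 0.3 kcal/mol; eight in ten differences change by no more than 0.7 kcal/mol; a lower member is named at M06-2X/def2-TZVP in 144 pairs; at ωB97M-V/def2-TZVP that member stays lower in 136, gives way in none, and the call is too close in 8; that count includes this pair.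

Looking ahead to the next pair of this class, take the difference at ωB97M-V/def2-TZVP to be its value at M06-2X/def2-TZVP: within 0.7 kcal/mol of that value eight times out of ten; the lower member stays the lower in 136 of 144 pairs that can be ranked; for a single reaction energy the median shift, 0.3 kcal/mol, is not above the 0.3 kcal/mol by which a difference changes; the accuracy of either level is not what these counts test.

This pair: a change of 0.2 kcal/mol in the difference, within the 0.7 kcal/mol that covers eight pairs in ten; the fluoro member stays the lower member, at M06-2X/def2-TZVP and at ωB97M-V/def2-TZVP.

How often such an estimate holds was counted on some computed cases of the class; for further cases it may hold less often.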